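We put the step on the board and read it slowly: `CC(C)(C)O[C@:3](Oc1ccccc1)([N@@H+:7](CCCNc1ccnc2cc(-c3ccc(F)cc3)ccc12)Cc1ccco1)[O-:2].[c:10]1([nH:6]cccc1)=[O:8]>>CC(C)(C)O[C@@:3]([OH:2])([N:7](CCCNc1ccnc2c1ccc(c2)-c1ccc(F)cc1)Cc1ccco1)Oc1ccccc1.[c:10]1([OH:8])[n:6]cccc1`.

The forecaster pictured the pyridone as a bridge across the substrate. It reasoned that N6 would hand H6 to the alkoxide oxygen O2, and that O8 would take H7 from the ammonium nitrogen N7.

What happens here is a proton relay by way of 2-pyridone that turns a zwitterionic tetrahedral adduct into the neutral one.

Let us read the drawing before we go on. C3 carries O2, N7, a phenoxy oxygen and a tert-butoxy oxygen. O2 bears a formal negative charge and N7 a formal positive one, and N7 also carries H7, a furylmethyl group and a three-carbon chain. Two bonds form, O2-H6 and H7-O8, and two break, N7-H7 and N6-H6. In the products N7 is a neutral amine, O2 bears the former H6, and O8 bears the former H7 on a pyridine ring.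

Now we take the forecaster's argument on energy. It expected the charge-separated reactant to be poorly stabilised in the gas phase. It reasoned that O2 would be a bare alkoxide beside a strongly acidic ammonium. Neutralising that separation should release energy, even after paying for the hydroxypyridine tautomer. The forecaster assumed that weak contacts from H6 to O2 and from H7 to O8 would keep the heavy atoms close. It expected the barrier to be essentially the cost of compressing those contacts and shifting the first proton.

Then come the two protons. The forecaster reasoned that the alkoxide would be the strongest base present, so O2 should pull H6 first. It argued that H7 should be the second proton to move because O8 would turn strongly basic only once the pyridone began to lose H6. It expected N6-H6 to be stretched clearly beyond a normal length at the transition state. It expected N7-H7 to be stretched only slightly there because the contact to O8 would lengthen that bond somewhat in the reactant.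

Now we turn to the calculation, and we fix the terms: barriers start from the reactant-side minimum, as gas-phase electronic energy; at the start of the path the molecules form a single complex.

The neural network potential OrbMol v2 produced the energies and structures.

How high is the climb? The calculation shows a barrier that comes to 6.3 kcal/mol. The blind forecast of 3.0 kcal/mol for the barrier came out 3.3 kcal/mol too low. Beside it on the board we note a reaction energy that comes to -1.0 kcal/mol from the first minimum to the last, where the products lie together as one complex. One conformer and arrangement of the partners was followed, and a lower one may exist.

Next we look at the two bonds being made. The products have O2-H6 measuring 1.00 Å at the product end of the path and an H7-O8 distance of 1.00 Å in the path's last minimum. H7-O8 at the transition state, 1.42 Å, is longer than O2-H6, 1.15 Å.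

GFN2-xTB provided the Wiberg bond orders. With that in hand we ask how far each bond has come. The two bonds being made show an O2-H6 bond order of 0.51 at the transition state and an H7-O8 bond order of 0.24. On the two nitrogens we read an N7-H7 bond order of 0.64 and an N6-H6 bond order of 0.35. Around C3 we find a C3-O2 bond order of 1.12 and an N7-C3 bond order of 0.80. On the pyridone side we write an O8-C10 bond order of 1.38.

The stretched bonds remain on the board, each set beside its value in the reactant. For the proton on the ammonium nitrogen, the optimised structures have N7-H7 of length 1.05 Å at the path's start and an N7-H7 distance of 1.13 Å at the transition state. The guess of 1.12 Å for N7-H7 came out 0.01 Å too short.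

On the pyridone, the ring nitrogen shows N6-H6 of length 1.04 Å at the reactant end and an N6-H6 distance of 1.36 Å at the saddle point. The forecast of 1.25 Å for N6-H6 lay 0.11 Å too short. The potential imitates ωB97M-V with def2-TZVPD. A correction fitted to DFT on related steps lowered the energy of the saddle point by three tenths of a kcal/mol. Zero-point energy is left out of the electronic energies, and a hydrogen moves in this step.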